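`CC(C)(C)[CH:3]=[N+:2]=[N-:7].CS[CH:1]=[CH2:5]`

A tert-butyl group sits on C3 and a sulfur carrying a methyl group sits on C1 in `CC(C)(C)[CH:3]=[N+:2]=[N-:7].CS[CH:1]=[CH2:5]>>CS[C@@H:1]1[N:7]=[N:2][C@H:3](C(C)(C)C)[CH2:5]1`. As drawn, from left to right, this step is a 1,3-dipolar cycloaddition of a diazo compound to an alkene.

What is `CC(C)(C)[CH:3]=[N+:2]=[N-:7]`? It is an unbranched chain of three atoms: C3, N2 and N7. C3 bears one hydrogen and the tert-butyl group, and a double bond joins it to N2. N2 carries the formal positive charge. N7, the end of the chain, carries the formal negative charge, and a double bond joins it to N2.

What is `[CH2:5]=[CH:1]SC`? It is an alkene with two carbons, C1 and C5, joined by a double bond. C1 bears one hydrogen and the sulfur, whose other bond goes to a methyl group. C5 is a methylene end with two hydrogens.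

Which atoms of the two molecules join? The end nitrogen N7 bonds to C1, the carbon with the sulfur, so N7-C1 forms. C3, the carbon with the tert-butyl group, bonds to the methylene end, so C3-C5 forms as a new carbon-carbon bond. Two bonds form and none breaks.

What else changes in this step? In the same step, C3-N2 drops to a single bond, and C5-C1 drops to a single bond. N2-N7 is drawn as a double bond on both sides of the arrow.

What shape do the reacting atoms take at the saddle point? There C1, C3, C5, N2 and N7 form a ring of five atoms.

What is new in `CS[C@H:1]1[CH2:5][C@@H:3](C(C)(C)C)[N:2]=[N:7]1`? It holds a five-membered ring of three carbons and two nitrogens, and it has no formal charges. C1 now bears the sulfur, one hydrogen and a ring nitrogen, and C3 bears the tert-butyl group, one hydrogen and the other ring nitrogen. C5 keeps its two hydrogens and links C1 to C3.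

B3LYP-D3(BJ)/def2-SVP for energies, geometries and harmonic frequencies alike, ideal gases at 298.15 K and 1 atm each; in this class two molecules meet at the saddle point, and barriers count from the separated molecules. Added here are the changes in zero-point energy and thermal enthalpy and the entropy term, which is minus the temperature times the change in entropy. A correction of +15.5 kcal/mol leads from 7.8 kcal/mol in electronic energy to 23.3 kcal/mol in free energy. By itself the entropy term is +14.6 kcal/mol: two molecules that moved freely are one unit at the saddle point, and that motion is now vibration. 641 reactions counted for the class: a median correction of +14.4 kcal/mol, four in five between +13.4 kcal/mol and +15.5 kcal/mol; here it lies at the upper end of that range. Among these reactions a correction of +14.4 kcal/mol brought the electronic barrier to the one in free energy, within a margin of 1.1 kcal/mol, in at least four cases in five. Here: 7.8 kcal/mol plus 14.4 kcal/mol makes 22.2 kcal/mol, against 23.3 kcal/mol computed: 1.1 kcal/mol apart, inside the margin.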